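`FC(F)(F)c1cc2c(c([N+]([O-])=O)c1)sc(n2)C1O[CH2:5][C@H:2](N=1)[C:6](=[O:7])[N:3]1[CH2:1]CC[CH2:4]1`

A: The part that moves is the saturated five-membered ring on N3, which turns as a unit on its bond to the carbonyl carbon C6. Here is the molecule: `FC(F)(F)c1cc2c(c([N+]([O-])=O)c1)sc(n2)C1O[CH2:5][C@H:2](N=1)[C:6](=[O:7])[N:3]1[CH2:1]CC[CH2:4]1`

B: The axis is C6-N3. The motion is a turn around the carbon-nitrogen bond of a tertiary amide. C1 and C4 are the two ring methylene groups bonded to N3. O7 sits on C6, and so does C2, a ring carbon in a second five-membered ring that holds one nitrogen and one oxygen. C2 also carries C5, and that ring leads out to a fused aromatic system bearing a nitro group and a trifluoromethyl group.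

A: What supplies the geometries and energies?

B: The neural network potential OrbMol v2 provided both geometries and energies.

A: The forecaster, given only the drawing and the motion, began with the amide: the lone pair on N3 fed the carbonyl, and the barrier was taken to be essentially the loss of that resonance. The ring holding N3 was thought to keep that nitrogen nearly planar and a good donor, which pushed the estimate toward the upper end of the span for a simple tertiary amide. Two influences at C6 were then weighed against each other: branched C2 crowded whichever of C1 or C4 lay on its side and raised the ground state, while the electronegative ring nitrogen and oxygen beyond C2 made the carbonyl carbon hungrier and tightened the resonance. The far-off aromatic system with its nitro and trifluoromethyl groups was set aside as barely relevant. At the saddle point the forecaster placed the nitrogen lone pair roughly in the carbonyl plane, with N3 pyramidal and the axis stretched almost to a single bond, while C6-O7 shortened a little. C1 and C4 were read as equivalent ring methylenes, differing only through the chiral surroundings at C2 and the pucker of the ring, and the end state was therefore placed almost level with the start, a touch above it.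

B: Barriers count from the starting minimum, in gas-phase electronic energy. The path passes over a saddle point 19.1 kcal/mol above the start. The path began from a single initial conformer. The guess for the barrier, 16.5 kcal/mol, ended up 2.6 kcal/mol too low.

A: And the end of the path?

B: The second minimum sits 3.0 kcal/mol above the first. The guess for end minus start, 0.3 kcal/mol, proved 2.7 kcal/mol too low. The final form faces a barrier of 16.1 kcal/mol for the way back.

A: What stands behind those energies?

B: The potential approximates ωB97M-V/def2-TZVPD.

A: How do the two methylene groups travel?

B: C1 and C4 trade places: C1 is on the side of O7 in the starting form, C4 in the final form. The torsion O7-C6-N3-C1 runs from about 0° in the starting form to 73° at the top of the barrier and to about 180° in the final form. In the starting form the torsion O7-C6-N3-C4 is about 180°, at the top of the barrier -44°, in the final form about 0°. At the top of the barrier both groups on N3 lean toward O7, one on each face of the carbonyl plane. The angle sum at N3 moves from 360° through about 330° at the top of the barrier to 360°.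

A: And the axis itself?

B: In the starting form C6-N3 is 1.34 Å, at the top of the barrier 1.43 Å, in the final form 1.35 Å. On the axis at the transition state the forecaster offered 1.45 Å, which is 0.02 Å too long. C6-C2 runs from 1.54 Å in the starting form to 1.52 Å at the top of the barrier and to 1.53 Å in the final form.

A: Does the rest of the molecule stay still during the turn?

B: The group joined through C6-C2 turns as well. The torsion O7-C6-C2-C5 runs from about -5° through -137° at the top of the barrier to about -105°.

A: Is any other route open to this bond?

B: Just one of the two ways over the top was computed.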